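Which bonds must be made and which broken, between which labelled atoms, in the step `[CH:9]#[N+:8][CH2-:3].CC[C:5](C(F)F)=[O:1]>>CC[C@:5]1(C(F)F)[CH:9]=[N:8][CH2:3][O:1]1`?

As drawn, from left to right, this step is a 1,3-dipolar cycloaddition of a nitrile ylide to a carbonyl group.

Two bonds form: C9-C5 and C3-O1. No pair of atoms bonded on the left is parted on the right; C5-O1 drops to a single bond, and the carbon-nitrogen triple bond of the ylide stands as a carbon-nitrogen double bond in the ring of the product. The left side holds two molecules. The nitrile ylide is a chain of three heavy atoms, C9, N8 and C3: C9 carries one hydrogen, N8 the formal positive charge, and C3 two hydrogens and the formal negative charge. Its partner is a ketone with C5 as the carbonyl carbon and O1 as the carbonyl oxygen, and C5 bears an ethyl group and a difluoromethyl group. The right side holds one neutral molecule, built on a five-membered ring that runs C5, C9, N8, C3, O1 and contains one oxygen, one nitrogen and three carbons. C5 has four different substituents, namely ethyl, difluoromethyl, O1 and C9, and is drawn with one definite configuration.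

Reaction energies are differences between the separate, relaxed molecules of the two sides; the geometries come from B3LYP-D3(BJ)/def2-SVP and stay the same at both levels; electronic energies in the gas phase are used throughout.

The reaction energy of this step is -60.9 kcal/mol at M06-2X/def2-TZVP, -62.0 kcal/mol at ωB97M-V/def2-TZVP; that is a shift of -1.1 kcal/mol.

In this class, with 51 steps counted, the same change of level shifts the reaction energy by -1.4 kcal/mol in the median, by -1.8 kcal/mol to -1.0 kcal/mol in eight of ten; this step, one of those counted, lies inside that span.

With a further step of this class in hand, take 1.4 kcal/mol off its reaction energy at M06-2X/def2-TZVP to estimate the one at ωB97M-V/def2-TZVP, allowing 0.4 kcal/mol, that span's farthest reach from its median; what the margin covers is the shift's spread among the counted steps, not the error of either level.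

This step by the rule: -60.9 kcal/mol less 1.4 kcal/mol comes to -62.3 kcal/mol; the value computed at ωB97M-V/def2-TZVP is -62.0 kcal/mol, a gap of 0.3 kcal/mol, inside the margin.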